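Let us start with what the forecaster could see: two structures, the bonds that change, the level and the medium. It could see no number of the calculation, and neither energies nor distances were on its page. We put the same thing on the board, `O=[N+]([O-])c1cccc([C:3]#[N+:2][S-:4])c1.CS[CH:8]=[CH2:7]>>CS[C@H:8]1[C:3](c2cccc([N+](=O)[O-])c2)=[N:2][S:4][CH2:7]1`, and read it as drawn.

The step drawn here, read from left to right, is a 1,3-dipolar cycloaddition of a nitrile sulfide to an alkene.

Partner A is `O=[N+]([O-])c1cccc([C:3]#[N+:2][S-:4])c1`, which bears N2, C3 and S4, and partner B is `[CH2:7]=[CH:8]SC`, which bears C7 and C8. In partner A, C3 carries the nitrophenyl ring, N2 stands in the middle of the chain and S4 is the open end. In partner B, C8 carries the methylthio group and C7 is the terminal methylene carbon. C3-C8 forms and S4-C7 forms, C3-N2 drops to a double bond, and C8-C7 drops to a single bond. The product holds a five-membered ring.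

Now we follow the forecaster's reasoning. The forecaster reasoned that the nitro group would make partner A the electron-poor side, and that the methylthio group would make partner B the electron-rich one. It expected that pairing to help at the S4-C7 end, where C7 would meet the softer sulfur. It reasoned that the methylthio group beside C8 would hinder the C3-C8 contact. The forecaster concluded that the barrier would be set by the balance of those two effects. For the saddle point, the forecaster reasoned that the C3-C8 contact would be the tighter one, and that the S4-C7 contact would be inherently longer. The forecaster thought that the pi systems would already be noticeably disturbed there. It concluded that the transition state would be central.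

With that on the board, we turn to the optimised saddle point and take the carbon end of the ring first, where the structure has a C3-C8 distance of 2.29 Å at the transition state. The forecast of 2.25 Å for C3-C8 was 0.04 Å too short, which counts as a hit. At the sulfur end we find an S4-C7 distance of 2.66 Å. The forecast of 2.45 Å for S4-C7 was 0.21 Å too short. For scale, the closed ring has a C3-C8 distance of 1.52 Å at the product end of the path and an S4-C7 distance of 1.85 Å.

How far have the bonds come at the saddle point? Bond orders are Wiberg bond orders in the IAO basis and charges are IAO charges, at B3LYP-D3(BJ)/def2-SVP. On that scale we read a bond order of 0.28 for C3-C8 at the transition state and a bond order of 0.29 for S4-C7. The bonds of the two pi systems stand at a bond order of 2.12 for C3-N2 and a bond order of 1.64 for C8-C7. The two forming bonds have made 29% of their change in bond order on average, and the structure has a synchronicity of 0.97 at the transition state. The path has a single stage. So where on the path do we stand? The blind forecast that the transition state would be central does not hold: the transition state is early.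

That leaves the energies. Barriers are counted from the complex of the two partners; unless something else is named they are given in electronic energy, in the gas phase, at ωB97M-V/def2-TZVP//B3LYP-D3(BJ)/def2-SVP. We begin with what it costs to bend the two partners. The electronic distortion energy of partner B at B3LYP-D3(BJ)/def2-SVP in the gas phase, 10.7 kcal/mol, is smaller than that of partner A, 15.3 kcal/mol. Against that cost we set an electronic interaction energy of -20.9 kcal/mol between the two distorted partners at the transition state at B3LYP-D3(BJ)/def2-SVP in the gas phase. The step as a whole comes to a reaction energy of -45.7 kcal/mol in electronic energy between the minima at the two ends of the path at ωB97M-V/def2-TZVP//B3LYP-D3(BJ)/def2-SVP in the gas phase. Then the climb itself. Keeping the structures of the saddle point and of the minima on both sides as B3LYP-D3(BJ)/def2-SVP gave them, the barrier in electronic energy above the complex of the two partners in the gas phase is 14.9 kcal/mol at B3LYP-D3(BJ)/def2-SVP, 18.5 kcal/mol at B3LYP/6-31G(d), 17.5 kcal/mol at M06-2X/6-311+G(d,p), 19.9 kcal/mol at ωB97X-D/def2-TZVP and 17.6 kcal/mol at ωB97M-V/def2-TZVP. The blind forecast of 15.0 kcal/mol for the barrier in electronic energy above the complex of the two partners at ωB97M-V/def2-TZVP//B3LYP-D3(BJ)/def2-SVP in the gas phase was 2.6 kcal/mol too low.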